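`CC(C)[C:8]1=[CH:1][CH2:7][C:9](=O)[O:6][C@H:2]1C>>CC(C)/[C:8]([CH:1]=[CH2:7])=[CH:2]\C.O=[C:9]=[O:6]`

`C[Si](C)(C)[C:8]1=[CH:1][CH2:7][C:9](=O)[O:6][C@@H:2]1C>>C[Si](C)(C)/[C:8](=[CH:2]\C)[CH:1]=[CH2:7].O=[C:9]=[O:6]`

The pair shown is made of two reactions of a single class: from left to right as drawn, a retro-hetero-Diels-Alder loss of carbon dioxide from a 3,6-dihydro-2-pyranone to a diene each time.

The isopropyl member and the trimethylsilyl member share the skeleton of the left-hand side: a six-membered ring that holds one ring oxygen, an ester carbonyl group and one carbon-carbon double bond, with a methyl group on the ring carbon bonded to that oxygen. Around the ring, C8 is doubly bonded to C1, C1 is bonded to C7, C7 to C9, C9 to O6, O6 to C2, and C2 to C8. The right-hand side of each reaction holds two molecules, an open-chain diene and carbon dioxide. C7-C9 breaks and C2-O6 breaks, and the ring is gone. C9, O6 and the carbonyl oxygen make up the carbon dioxide, in which O6-C9 rises to a double bond. C7, C1, C8 and C2 make up the diene chain: C7-C1 and C8-C2 each rise to a double bond, and C1-C8 drops to a single bond. The one group changed is the group on C8: isopropyl, bonded through its central carbon, or trimethylsilyl, bonded through silicon. On the left-hand side it sits on the ring atom C8, itself an atom whose bonds change. On the right-hand side it sits on that atom still, now an inner carbon of the diene, between C1 and C2.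

Lower means more negative or less positive, and a lower member is named only where the two differ by more than 1.0 kcal/mol; what is compared throughout is the electronic reaction energy in the gas phase; structures are not part of the comparison: reactants and products are those optimised at B3LYP-D3(BJ)/def2-SVP for both levels; one definition serves both members: right-hand side less left-hand side, taken between the separate, relaxed molecules of the two sides.

The reaction energies at B3LYP-D3(BJ)/def2-SVP are 7.3 kcal/mol (the isopropyl member) and 9.0 kcal/mol (the trimethylsilyl member): a difference of 1.7 kcal/mol, and the isopropyl member lies lower.

The isopropyl member has a reaction energy of 8.1 kcal/mol at ωB97M-V/def2-TZVP, the trimethylsilyl member one of 8.7 kcal/mol; with a difference of 0.6 kcal/mol no lower member is named.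

The difference, the trimethylsilyl member's reaction energy less the isopropyl member's, is what a formal exchange would cost or give: the trimethylsilyl member's reaction forwards together with the isopropyl member's backwards.

The shifts from B3LYP-D3(BJ)/def2-SVP to ωB97M-V/def2-TZVP are +0.8 kcal/mol (the isopropyl member) and -0.3 kcal/mol (the trimethylsilyl member); the difference between the two changes by 1.1 kcal/mol, from +1.7 kcal/mol to +0.6 kcal/mol.

For 387 pairs from 306 reactions of the class, 0.4 kcal/mol is the median size of a difference's change, 1.3 kcal/mol that of a reaction energy's shift; in eight pairs out of ten the change is 1.2 kcal/mol or less; a lower member can be named at B3LYP-D3(BJ)/def2-SVP in 285 pairs: at ωB97M-V/def2-TZVP the same member is lower in 254, the other in none, and the call is too close in 31; this pair was itself counted.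

For a pair of the class that was not counted, no correction is applied: the difference at B3LYP-D3(BJ)/def2-SVP is taken over at ωB97M-V/def2-TZVP, and eight times out of ten that misses by 1.2 kcal/mol or less; of the 285 ranked pairs the ranking survives in 254; one reaction energy alone shifts by 1.3 kcal/mol in the median, at least double the 0.4 kcal/mol of a difference; whether either level is right in itself, these counts do not say.

The rule, applied to this pair, misses by 1.1 kcal/mol, within the 1.2 kcal/mol allowed; at B3LYP-D3(BJ)/def2-SVP the lower reaction energy belongs to the isopropyl member; at ωB97M-V/def2-TZVP the call is too close.

How often such an estimate holds was counted on some computed cases of the class; for further cases it may hold less often.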